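Which groups sit on the reacting atoms? The step as drawn is `[N-:6]=[N+:2]=[O:4].CC(C)(C)O[C:5](C)=[CH2:9]>>CC(C)(C)O[C@:5]1(C)[N:6]=[N:2][O:4][CH2:9]1`.

As drawn, from left to right, this step is a 1,3-dipolar cycloaddition of nitrous oxide to an alkene.

What does the alkene carry? C5 bears a methyl group and the oxygen of a tert-butoxy group, whose central carbon holds three methyl groups. C9 is a methylene end with two hydrogens, and it bears no other group.

What does nitrous oxide bring? It is a chain of three atoms with N2 in the middle. N2 carries the formal positive charge, N6 at one end carries the formal negative charge, and O4 stands at the other end.

Which atoms of the two molecules join? The oxygen end of the chain joins the methylene end of the alkene, and the nitrogen end joins the carbon that bears the two groups. Two bonds form: O4-C9 and N6-C5. N2, in the middle of the chain, takes part in neither of them.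

What happens to the double bonds at these atoms? C9-C5 drops to a single bond, and O4-N2 drops to a single bond.

What stands on the product side? There is one molecule, a five-membered ring of two carbons, two nitrogens and one oxygen, drawn with no formal charges. C5 is a stereocentre in this ring, and it is drawn in one configuration.

Both reaction energies are differences between the separate, relaxed molecules of the two sides, product side less reactant side; a single level serves throughout, B3LYP-D3(BJ)/def2-SVP in the gas phase, for geometries and harmonic frequencies too; throughout this class two molecules become one.

This step has an electronic reaction energy of -5.0 kcal/mol; with zero-point energy it stands at -1.8 kcal/mol: a correction of +3.2 kcal/mol.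

Joining two molecules into one turns part of their free motion into vibrations; each vibration holds zero-point energy even at absolute zero, and the product side carries more of that energy.

Leaving the class aside and counting all 22,029 computed steps in which two molecules become one, none larger than 28 non-hydrogen atoms, +4.5 kcal/mol is the median correction, and from +3.4 kcal/mol to +5.6 kcal/mol lie four in five; so a step of no known class is estimated by its electronic reaction energy plus 4.5 kcal/mol, with 1.1 kcal/mol as the margin. That count is mostly of cycloadditions, though, and a whole class of any kind can lie outside its margin.

Set apart as this class, 152 counted steps show a median correction of +3.0 kcal/mol, with +2.5 kcal/mol to +3.4 kcal/mol for four in five; this step lies inside that range.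

For a further step of the class: add 3.0 kcal/mol to its electronic reaction energy to obtain the one with zero-point energy; margin 0.5 kcal/mol (how far that range reaches from its median); the margins told here describe the correction's spread, not the reaction energy's accuracy.

The coarser rule, worked on this step, gives -0.5 kcal/mol where the calculation has -1.8 kcal/mol: 1.3 kcal/mol apart, outside the coarser rule's margin of 1.1 kcal/mol.

By the class's median, -5.0 kcal/mol plus 3.0 kcal/mol, the estimate for this step is -2.0 kcal/mol: a gap of 0.2 kcal/mol to the computed -1.8 kcal/mol, inside the class's margin of 0.5 kcal/mol; of the two the class's rule lands nearer.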